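`COc1ccc([C:1]2([N+:3](=[O:7])[O-:2])CC[CH2:9]2)cc1`

Which bonds change in the step drawn here, how large is the correction to its barrier, and what margin belongs on a further step of the class? C1 carries the nitro group and a para-methoxyphenyl ring, and C9, its neighbour in the carbocycle, carries H9 in the reaction as drawn, `COc1ccc([C:1]2([N+:3](=[O:7])[O-:2])CC[CH2:9]2)cc1>>COc1ccc([C:1]2=[CH:9]CC2)cc1.[N:3](=[O:7])[OH:2]`. As drawn, from left to right, this step is a five-centre loss of nitrous acid from a nitroalkane. The carbocycle of the reactant is a four-membered ring of carbon atoms. C1 is a quaternary carbon: its four bonds run to N3, to the aryl ring, to C9 and to the ring methylene on its other side. C9 is itself a methylene carbon: it bears H9 and a second hydrogen, and its remaining ring bond runs to the methylene carbon beyond it. N3 bears a formal positive charge. Of its two oxygens, O7 is drawn with a double bond, and O2 is drawn with a single bond and a formal negative charge. The hydrogen H9 is the atom that passes between the two fragments: the bond H9-C9 breaks, and the new bond H9-O2 forms at the negatively charged oxygen. In the same step the bond C1-N3 breaks, which parts the nitro group from the ring. The bond C9-C1 rises to a double bond. What is new in the products is a cyclobutene, whose C1 bears the aryl ring and whose C9 bears one hydrogen, and a molecule of nitrous acid, in which O2 bears the former H9 and N3 and O2 carry no formal charge. Harmonic frequencies, geometries and energies all come from B3LYP-D3(BJ)/def2-SVP; an ideal gas, 1 atm, 298.15 K; both barriers are heights above the reactant at its lowest located minimum; throughout this class one molecule passes through the saddle point. The Gibbs free energy of activation is the electronic barrier plus the changes in zero-point energy and thermal enthalpy, plus the entropy term, which is minus the temperature times the change in entropy. In free energy the barrier of this step reads 35.8 kcal/mol, in electronic energy 41.2 kcal/mol: they differ by the correction, -5.4 kcal/mol. Taken alone the entropy term amounts to -0.6 kcal/mol; with one molecule, translation is kept and rotation nearly so, and what changes is vibration. 94 steps of the class are counted: their median correction is -5.3 kcal/mol, and four of five run from -6.4 kcal/mol to -4.5 kcal/mol; this step's correction lies inside that range. A margin of 1.1 kcal/mol around the electronic barrier less 5.3 kcal/mol took in at least four in five of these steps: keep it for a further step. 41.2 kcal/mol less 5.3 kcal/mol leaves 35.9 kcal/mol; computed: 35.8 kcal/mol; the gap, 0.1 kcal/mol, lies inside the margin.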